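In `C[C:9](=[S:8])[O:1][c:7]1cccc(-c2ccc(C#N)cc2)c1>>C[C:9]([S:8][c:7]1cccc(-c2ccc(C#N)cc2)c1)=[O:1]`, the reacting ring carbon C7 carries O1, and both ring positions next to C7 bear hydrogen. O1 joins that ring to C9, a carbon that also bears a methyl group and a double bond to S8. S8 is bonded to C9 alone. As drawn, from left to right, this step is a 1,3 shift of an aryl group from oxygen to sulfur in O-aryl thiono compounds. The aryl group in question is a biphenyl unit: the ring that holds C7 has a second benzene ring at the position meta to C7, and this second ring carries a cyano group para to the bond between the two rings. Read along the bonds, C7, O1, C9 and S8 make an open chain of four atoms, with C7 and S8 as its two ends. Between the two sides of the reaction, C7-S8 forms and C7-O1 breaks. At the central carbon, C9-S8 drops to a single bond and O1-C9 rises to a double bond. In the new molecule, `C[C:9](=[O:1])[S:8][c:7]1cccc(-c2ccc(C#N)cc2)c1`, C7 bears S8, which links the ring to C9, and O1 is bonded to C9 alone as a carbonyl oxygen. Geometries from B3LYP-D3(BJ)/def2-SVP; on them electronic energies in the gas phase, barriers from the reactant at its lowest located minimum. From B3LYP/def2-SVP to B3LYP-D3(BJ)/def2-SVP this step's barrier goes from 42.0 kcal/mol to 41.7 kcal/mol: by -0.3 kcal/mol. The 253 steps of its class computed alike show -0.2 kcal/mol in the median for that change, eight of ten between -0.5 kcal/mol and +0.3 kcal/mol: this step lies inside that span. The class's median move, -0.2 kcal/mol, is slight, and the allowance is what counts; the class's median added to the barrier at B3LYP/def2-SVP estimates the barrier at B3LYP-D3(BJ)/def2-SVP for a next step computed alike, 0.5 kcal/mol being the allowance: the sum lay that near in eight of ten or more of the steps counted. By themselves this step's two barriers differ by 0.3 kcal/mol; adding the median gives 41.8 kcal/mol and leaves 0.1 kcal/mol: within the allowance. This step belongs to the 253 steps counted.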